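`[CuH:3]<-1(<-[P](C)(C)C)(<-[P](C)(C)C)<-[CH2:2]=[CH:4]1[C@@]1(CC[C@H](C[C@H]1C(=C)C)C(COC(c1ccccc1)=O)=C)C`

The organic partner is a cyclohexane ring whose quaternary carbon carries a methyl group and a vinyl group, and the vinyl carbons C2 and C4 are held side-on by Cu3: `[CuH:3]<-1(<-[P](C)(C)C)(<-[P](C)(C)C)<-[CH2:2]=[CH:4]1[C@@]1(CC[C@H](C[C@H]1C(=C)C)C(COC(c1ccccc1)=O)=C)C>>[Cu:3]([CH2:2][CH2:4][C@]1([C@@H](C[C@H](C(=C)COC(c2ccccc2)=O)CC1)C(=C)C)C)(<-[P](C)(C)C)<-[P](C)(C)C`. The neighbouring ring carbon bears an isopropenyl group, and across the ring from the quaternary carbon stands a side chain that holds a further alkene and ends in a benzoate ester. The ring carbons with these substituents are stereocentres. Cu3 also carries the hydrogen H3 through a Cu3-H3 bond. The ligands on Cu3 at the start include two trimethylphosphine ligands. In the end structure, an ethyl chain joins the quaternary ring carbon to Cu3 through C2, which gives an alkyl copper complex.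

Which end of the alkene takes the hydrogen, and which end stays on the metal? What happens here is an insertion of an alkene into a copper-hydrogen bond that leaves copper on the end carbon. As the drawing has it, C4-H3 forms, and Cu3-H3 and Cu3-C4 break. Does the opposite placement enter the account? The direction of addition was set by the drawing and not found by the calculation, and the direction with Cu3 on C4 is not told here. Do the other alkenes of the molecule compete? No other reactive group of the molecule was tried. What spin state does the complex hold? The complex was taken as a singlet throughout.

A neural network potential named OrbMol v2 gave the energies and geometries; the potential was trained to reproduce ωB97M-V/def2-TZVPD, and a small network, taught at that level on copper hydride insertions that leave copper on the inner carbon and on like steps at other metals, but on none that leave copper on the end carbon, corrected both geometries and energies. How far has H3 moved from the metal at the top of the path? In the first minimum Cu3-H3 is 1.59 Å, at the saddle point 1.61 Å. At the transition state C4-H3 stands at 1.68 Å. Does the metal keep its hold on C4 meanwhile? In the first minimum Cu3-C4 is 2.25 Å, at the saddle point 2.14 Å. What becomes of the bond between the alkene carbons? In the first minimum C4-C2 is 1.36 Å, at the transition state 1.42 Å. The second minimum is the alkyl complex drawn at the end. Bond lengths at the end are left out, as too few were checked.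

What does the passage cost? Barriers are counted from the first minimum, in gas-phase electronic energy. The path from the alkene complex crosses a barrier of 9.7 kcal/mol. A single initial conformer stands behind the barrier. Does the step run downhill? The step ends 10.9 kcal/mol below its start, leaving a return barrier of 20.6 kcal/mol. What do these energies leave out? Electronic energies include no zero-point energy, while a hydrogen moves in this step. What lies on either side of this step in the cycle? Just this one step of the cycle was computed.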